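Both paths start from one molecule, `C[C@@:3]1(c2ccc([N+](=O)[O-])cc2)[CH2:1][C:7](=O)[O:6]1`, a four-membered ring with a carbonyl group in it. C3 carries a methyl group and a nitrophenyl group, C1 is a methylene carbon, C7 holds the carbonyl oxygen, and O6 bridges C7 and C3. Both paths open this ring by breaking two of its bonds, and both end in two separate molecules. Each path touches the same four ring bonds: C1-C3, C3-O6, O6-C7 and C1-C7. The nitrophenyl group, the methyl group and the carbonyl oxygen take no part in these changes.

The fork lies in which pair of opposite ring bonds goes. One way is the loss of a ketene, `C[C@@:3]1(c2ccc([N+](=O)[O-])cc2)[CH2:1][C:7](=O)[O:6]1>>C[C:3](c1ccc([N+](=O)[O-])cc1)=[O:6].O=[C:7]=[CH2:1]`. Here C1-C3 breaks and O6-C7 breaks. C1-C7 rises to a double bond and C3-O6 rises to a double bond. The ring falls apart into the ketene `C=C=O` and the ketone `CC(=O)c1ccc([N+](=O)[O-])cc1`.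

The other way is the loss of carbon dioxide, `C[C@:3]1(c2ccc([N+](=O)[O-])cc2)[CH2:1][C:7](=O)[O:6]1>>C[C:3](c1ccc([N+](=O)[O-])cc1)=[CH2:1].O=[C:7]=[O:6]`. This path is drawn from the mirror image of the reactant shown above, but either enantiomer can take either path. Here C1-C7 breaks and C3-O6 breaks. C1-C3 rises to a double bond and O6-C7 rises to a double bond. The ring falls apart into carbon dioxide, `O=C=O`, and the alkene `C=C(C)c1ccc([N+](=O)[O-])cc1`. The two bonds that break on one path are the two that gain double-bond character on the other.

This leaves several questions open. How far has each breaking bond come at each transition state? How high is each barrier? And what differs in the charges on the four ring atoms?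

Take the ketene path, where the ring loses C1-C3 and O6-C7. What share of its change has each of these bonds made at the saddle point? Charges are IAO charges and bond orders are Wiberg bond orders in the IAO basis, at B3LYP-D3(BJ)/def2-SVP. In the calculation, C1-C3 has made 71% of its change in bond order at the transition state of the loss of a ketene path, and O6-C7 has made 44% of its change in bond order.

Now the carbon dioxide path, with C1-C7 and C3-O6 as the bonds that break. Here the calculation has it that C1-C7 has made 35% of its change in bond order at the transition state of the loss of carbon dioxide path, and C3-O6 has made 82% of its change in bond order. Where do the two saddle points stand along their paths? The transition state is central in both paths.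

How high are the two barriers? Energies are given in electronic energy at ωB97M-V/def2-TZVP//B3LYP-D3(BJ)/def2-SVP in the gas phase, unless something else is named, and a barrier is counted from the reactant at its lowest located minimum. Computed on that footing, going from the loss of a ketene path to the loss of carbon dioxide path lowers the barrier in electronic energy above the reactant at its lowest located minimum at ωB97M-V/def2-TZVP//B3LYP-D3(BJ)/def2-SVP in the gas phase by 15.5 kcal/mol, from 54.9 kcal/mol to 39.4 kcal/mol. The loss of carbon dioxide path is favoured over the loss of a ketene path, of the paths computed. For the method behind the geometries, the barrier in electronic energy above the reactant at its lowest located minimum at B3LYP-D3(BJ)/def2-SVP in the gas phase on the loss of carbon dioxide path, 33.7 kcal/mol, is lower than that on the loss of a ketene path, 48.0 kcal/mol. Now the separated products of each path. The reaction energy in electronic energy between the separate, relaxed molecules of the two sides at ωB97M-V/def2-TZVP//B3LYP-D3(BJ)/def2-SVP in the gas phase on the loss of carbon dioxide path, -7.8 kcal/mol, is lower than that on the loss of a ketene path, 27.4 kcal/mol.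

Each path breaks one carbon-carbon bond and one carbon-oxygen bond. Which of the two has come further at each saddle point? At the transition state of the loss of a ketene path, O6-C7 is less advanced than C1-C3. On the other path, C3-O6 is further along than C1-C7 at the transition state of the loss of carbon dioxide path.

Then the charges, atom by atom. O6 and C7 stay bonded on one path and part on the other. What charges do they carry at the two transition states? The charge on O6 at the transition state of the loss of carbon dioxide path, -0.54 e, is more negative than that at the transition state of the loss of a ketene path, -0.38 e, and the charge on C7 at the transition state of the loss of carbon dioxide path, 0.57 e, is more positive than that at the transition state of the loss of a ketene path, 0.46 e. For the methylene carbon, the charge on C1 at the transition state of the loss of a ketene path, -0.45 e, is more negative than that at the transition state of the loss of carbon dioxide path, -0.37 e.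

That leaves the ring carbon with the methyl group and the nitrophenyl group on it. The charge on C3 at the transition state of the loss of carbon dioxide path, 0.24 e, is more negative than that at the transition state of the loss of a ketene path, 0.35 e.

Does the barrier go along with the charge on C3 at the transition state here?

In this pair the lower barrier in electronic energy above the reactant at its lowest located minimum at ωB97M-V/def2-TZVP//B3LYP-D3(BJ)/def2-SVP in the gas phase goes with the less positive charge on C3 at the transition state.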